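The ring of atoms in which the bonds change has five members, three nitrogens from one molecule and two carbons from the other: `C=C[N:9]=[N+:1]=[N-:4].CCC(=O)[C:3](C)=[CH2:8]>>C=C[N:9]1[N:1]=[N:4][CH2:8][C@@:3]1(C)C(=O)CC`. The azide is a chain of three nitrogen atoms, N9, N1 and N4, drawn with a formal positive charge on the central N1 and a formal negative charge on the terminal N4. Its N9 carries an ethenyl group. The other molecule is a ketone, with an ethyl group on one side of its carbonyl carbon and the alkene carbon C3 on the other. C3 carries a methyl group as well and is double-bonded to C8, a methylene end. At the transition state the carbonyl group on C3 is s-trans. Two bonds form: N9 joins C3 in the new bond N9-C3, and N4 joins C8 in the new bond N4-C8. In the same step N9-N1 drops to a single bond and C3-C8 drops to a single bond. The product holds a new ring of five atoms, with N1 and N4 uncharged; C3 now bears N9, C8, the methyl group and the ketone's carbonyl carbon, and C8 is a methylene group on N4.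

For this reaction's class there is a card (the numbers of one class's reactions, counted together), made from 31 reactions that we computed ourselves; as drawn, each is a 1,3-dipolar cycloaddition of an azide to an alkene; these reactions all pair an azide with 1,1-dicyanoethene or a 1,1-disubstituted alkene; the card takes, of each reaction, the path that bonds the substituted carbon of the alkene to the substituted nitrogen of the azide. At ωB97M-V/def2-TZVP//B3LYP-D3(BJ)/def2-SVP in the gas phase, all energies are electronic; a barrier counts from the separated molecules. Half of the card's barriers lie under 17.8 kcal/mol, half over it; the middle eight tenths reach from 16.0 kcal/mol to 20.4 kcal/mol. For a member left out, the estimate by the others' median lies 1.3 kcal/mol from its calculated barrier on the mean; it comes within two kcal/mol for 77% of the members. For this reaction, left out of the count, the card says 17.8 kcal/mol. Calculated, this reaction's barrier is 17.6 kcal/mol. Held against the range that eight in ten of the card's barriers fill, this barrier lies inside it. The estimate missed by 0.2 kcal/mol, too high; that is smaller than the card's mean error of 1.3 kcal/mol. At the saddle point, N9-C3 spans 2.17 Å to 2.32 Å over the card's middle eight tenths, is estimated at 2.21 Å and calculated at 2.20 Å; N4-C8 spans 1.88 Å to 2.10 Å over the card's middle eight tenths, is estimated at 2.02 Å and calculated at 2.05 Å. Which of the two forming bonds is the longer, the estimate has right: N9-C3.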